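On the left of `C/[N:8]=[N+:2](\C)[N-:5]C(=O)C(F)(F)F.C=CC[CH:7]=[CH2:4]>>C=CC[C@H:7]1[N:5](C(=O)C(F)(F)F)[N:2](C)[N:8](C)[CH2:4]1`, methyl groups stand on N8 and on N2, a trifluoroacetyl group stands on N5, and the carbon C7 bears an allyl group and one hydrogen, next to the methylene end C4.

The step drawn here, read from left to right, is a 1,3-dipolar cycloaddition of an azimine to an alkene.

The azimine `C/[N:8]=[N+:2](\C)[N-:5]C(=O)C(F)(F)F` is an open chain of three nitrogen atoms. N8 is joined to N2 by a double bond and N2 to N5 by a single bond, with a formal positive charge on N2 and a formal negative charge on N5. The carbonyl carbon of the trifluoroacetyl group is bonded directly to N5, and it carries the trifluoromethyl group. The alkene `C=CC[CH:7]=[CH2:4]` is a diene, with two carbon-carbon double bonds linked through one methylene group; the double bond that reacts is C4-C7. Two bonds form: N8-C4 joins the end nitrogen bearing a methyl group to the methylene end, and N5-C7 joins the acylated nitrogen to the carbon bearing the allyl group. C4-C7 drops to a single bond, and N8-N2 drops to a single bond. The product `C=CC[C@@H:7]1[CH2:4][N:8](C)[N:2](C)[N:5]1C(=O)C(F)(F)F` holds a saturated ring of five atoms, with three nitrogen atoms in a row and two carbon atoms, and it has no formal charge on any nitrogen. C7 is a stereocentre in the product, drawn as a single configuration.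

Every structure stays as optimised in the gas phase; a solvent model changes the energy alone; barriers are heights above the separated molecules; the barriers told here are electronic energies, all at B3LYP-D3(BJ)/def2-SVP.

For this step the calculation gives a barrier of 4.1 kcal/mol in the gas phase and of 6.5 kcal/mol in a conductor-like polarizable continuum model of toluene, and the shift is +2.4 kcal/mol.

Looking at all 203 counted steps of this class, the median shift of the barrier is +2.3 kcal/mol; eight of ten lie between +1.0 kcal/mol and +3.5 kcal/mol; this step, itself counted, lies within that span.

For a further step that belongs to this class, add 2.3 kcal/mol to its barrier in the gas phase to estimate the one in the conductor-like model of toluene; the margin on that is 1.3 kcal/mol, the farthest that the span runs from its median; the margin tells how well the one medium's barrier can stand in for the other's, nothing on the continuum model's accuracy; with 1.3 kcal/mol of margin on 2.3 kcal/mol, eight cases of ten share the sign of the shift, while its size runs from +1.0 kcal/mol to +3.5 kcal/mol.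

Worked through for this step, 4.1 kcal/mol plus 2.3 kcal/mol equals 6.4 kcal/mol; the calculation in the conductor-like model of toluene gives 6.5 kcal/mol; the gap, 0.1 kcal/mol, lies inside the margin; the barrier in the gas phase, left as it is, lies 2.4 kcal/mol from the value computed in the conductor-like model of toluene. B3LYP-D3(BJ)/def2-SVP puts this step's gas-phase barrier too low: on the same geometries ωB97M-V/def2-TZVP gives 12.5 kcal/mol.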